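On the carbene `COC[C:7][N:4](C)C` the reacting carbon C7 carries a dimethylamino group through N4 and a methoxymethyl group, and it has no hydrogen of its own. The other molecule is ethylsilane, `CC[SiH3:3]`, where the reacting silicon Si3 has an ethyl group and three hydrogens, one of them named H3. Drawn in full, the step is `COC[C:7][N:4](C)C.CC[SiH3:3]>>CC[SiH2:3][C@@H:7](COC)[N:4](C)C`. The step drawn here, read from left to right, is an insertion of a singlet carbene into the Si-H bond of a hydrosilane.

Reading the two sides against each other, I look for the connections that differ. Two bonds are new on the right, C7-Si3 and C7-H3, and both end on the carbene carbon. One bond is gone, Si3-H3. H3 changes partner: it leaves silicon and ends up on C7, and the silicon that gave it up is bonded to that same carbon. The product side is a single molecule, `CC[SiH2:3][C@@H:7](COC)[N:4](C)C`. Its C7 has four different groups on it and is drawn as a stereocentre with one definite handedness, while the left-hand side has no stereocentre at all. Si3 has two hydrogens left where it had three. The product is both an amine and a silane, with nitrogen and silicon on the same carbon. No formal charge is drawn on any atom on either side.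

The geometries, the harmonic frequencies and the energies all come from one level, B3LYP-D3(BJ)/def2-SVP in the gas phase; for both reaction energies the reactant side's energy is taken off the product side's: a difference between the separate, relaxed molecules of the two sides; in this class two molecules become one; free energies are for ideal gases at 298.15 K, each species at 1 atm; the entropy term of a correction is minus that temperature times the change of entropy, so a loss of entropy gives it a plus sign. In electronic energy the reaction energy is -55.9 kcal/mol, in free energy -39.2 kcal/mol: this step's correction comes to +16.7 kcal/mol. The entropy term, taken alone, is +12.7 kcal/mol: joining two molecules into one turns translation and rotation into vibration; zero-point energy and thermal enthalpy account for the other +4.0 kcal/mol of the correction. Whatever the class, over 30,148 computed steps in which two molecules become one, the largest with 28 non-hydrogen atoms, the corrections centre on a median of +18.1 kcal/mol, with four in five between +16.0 kcal/mol and +19.8 kcal/mol; a step of an unknown class can go by the rule by the count of molecules: add 18.1 kcal/mol to its electronic reaction energy, with a margin of 2.1 kcal/mol. That margin comes from the classes counted, most of them cycloadditions, and does not hold for every class: many steps that join two molecules add only about 15 kcal/mol. Counting this class alone, 41 steps give a median correction of +16.6 kcal/mol, four in five between +15.4 kcal/mol and +18.3 kcal/mol; this step's own correction lies inside that range. On a further step of the class the estimate of the reaction energy in free energy is its electronic reaction energy plus 16.6 kcal/mol, with a margin of 1.7 kcal/mol, the greatest distance from the median inside that range; at least four in five of the counted steps lie within it; a margin here is on the correction alone, not on the reaction energy's own accuracy. Worked on this step, the rule by the count of molecules gives -37.8 kcal/mol; the calculation has -39.2 kcal/mol; the two lie 1.4 kcal/mol apart, inside the count's margin of 2.1 kcal/mol. The class's rule, worked likewise: -55.9 kcal/mol plus 16.6 kcal/mol gives -39.3 kcal/mol, and that lies 0.1 kcal/mol from the computed -39.2 kcal/mol, inside the class's margin of 1.7 kcal/mol; of the two the class's rule lands nearer.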